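How high is the barrier of this step in two kinds of calculation, and what do I allow for on a next step of its class?

Begin with the groups around the reacting atoms in the reaction as drawn: `C/[N:5]=[N+:7](\C)[N-:8]c1c(F)c(F)c(F)c(F)c1F.[CH:3]#[CH:2]>>C[N:5]1[N:7](C)[N:8](c2c(F)c(F)c(F)c(F)c2F)[CH:2]=[CH:3]1`. As drawn, from left to right, this step is a 1,3-dipolar cycloaddition of an azimine to an alkyne.

Take the chain of three nitrogens in the azimine from one end. N5 carries a methyl group and is joined by a double bond to N7. N7, the middle atom, carries a second methyl group and the formal positive charge. N8, at the other end, carries the formal negative charge, and its substituent is a pentafluorophenyl group, attached through the ring carbon whose two neighbours each bear a fluorine. That six-membered ring has five fluorine atoms and no hydrogen. Neither N5 nor N8 bears a hydrogen.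

The other partner is acetylene: C2 and C3 are joined by a triple bond, and each bears one hydrogen and nothing else. The two carbons are alike as drawn, and the labels tell them apart: C3 is the carbon that meets N5, and C2 is the one that meets N8.

Two bonds form, N5-C3 and N8-C2. N5-N7 drops to a single bond. C3-C2 goes from a triple bond to a double bond. The product is a five-membered ring of N5, N7, N8, C2 and C3, with no formal charges; each ring carbon still bears its hydrogen, and the methyl groups and the pentafluorophenyl group stay on their nitrogens.

The geometries come from B3LYP-D3(BJ)/def2-SVP; the barriers, electronic energies in the gas phase, count from the separated molecules. 22.7 kcal/mol at M06-2X/def2-TZVP, 23.1 kcal/mol at ωB97M-V/def2-TZVP: this step's barrier moves by +0.4 kcal/mol between the two. Its class, 255 steps computed alike, has a median of -0.9 kcal/mol for that change, with eight of ten from -1.7 kcal/mol to -0.2 kcal/mol: this step lies over the upper end of that span. Add the class's median to a barrier at M06-2X/def2-TZVP: in eight of ten or more of these steps the sum lay within 0.8 kcal/mol of the barrier at ωB97M-V/def2-TZVP; on a next step of the class allow for as much. Held against this step: the sum, 21.8 kcal/mol, lies 1.3 kcal/mol from the barrier at ωB97M-V/def2-TZVP, 23.1 kcal/mol: outside the allowance.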